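The forecaster could see the structures and the bonds that change, along with the level and the medium. It could see no number of the calculation. I start where it started, with the reaction as drawn: `CO[C:9](=O)[C@:2]1(C)[CH:3]=[CH:5][C:6](C2CCC2)=[CH:8]1>>CO[C:9](=O)[C@@H:8]1[C:2](C)=[CH:3][CH:5]=[C:6]1C1CCC1`.

The step drawn here, read from left to right, is a [1,5]-sigmatropic shift of an acyl group around a cyclopentadiene ring.

I read the left side. The ring has five carbons: C2, C3, C5, C6 and C8. C2 carries a methyl group and the ester carbon C9. C6 carries the cyclobutyl group. The ring double bonds are C5-C3 and C8-C6. Now I read across the arrow. C9-C2 breaks. C9-C8 forms. C2-C3 rises to a double bond, and so does C6-C5. C8-C6 drops to a single bond, and so does C5-C3. C8 keeps its hydrogen and takes on the ester group. The methyl group stays on C2. That settles the bookkeeping.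

Now for the height of the barrier and the look of the saddle point. The forecaster reasoned that the pi system of the carbonyl carbon could interact with the ring pi system in a bridged transition state. That should bring the barrier well below that of a plain alkyl group and still leave it above that of a hydrogen shift. The forecaster pictured C9 bridging C2 and C8 roughly symmetrically. Both partial bonds should be long and of similar length, and C9-C2 should be marginally the shorter of the two. The forecaster concluded that such a midway geometry would make the transition state central.

Now the calculation, one item at a time. I take the energy first. Unless something else is named, an energy here is an electronic energy at PBE0-D3(BJ)/def2-TZVP on geometries from B3LYP-D3(BJ)/def2-SVP in the gas phase, and a barrier is counted from the reactant at its lowest located minimum. For this step the calculation gives a 26.6 kcal/mol barrier in electronic energy above the reactant at its lowest located minimum at PBE0-D3(BJ)/def2-TZVP//B3LYP-D3(BJ)/def2-SVP in the gas phase. The blind forecast of 27.0 kcal/mol for the barrier in electronic energy above the reactant at its lowest located minimum at PBE0-D3(BJ)/def2-TZVP//B3LYP-D3(BJ)/def2-SVP in the gas phase came out 0.4 kcal/mol too high, which counts as a hit. Across the full step I note a reaction energy of -4.4 kcal/mol in electronic energy between the separate, relaxed molecules of the two sides at PBE0-D3(BJ)/def2-TZVP//B3LYP-D3(BJ)/def2-SVP in the gas phase.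

Next question: how far along is the saddle point? The charges are IAO charges and the bond orders are of Wiberg's kind, in the IAO basis, at B3LYP-D3(BJ)/def2-SVP. The two reacting bonds come with a bond order of 0.48 for C9-C8 at the transition state and a bond order of 0.48 for C9-C2. C9-C8 has made 50% of its change in bond order, and C9-C2 has made 48% of its change in bond order. On average the two forming and breaking bonds stand at 49% of their change in bond order. The blind forecast that the transition state would be central holds: the saddle point is central. At the transition state, C9-C8 and C9-C2 are about equally far along. The optimised saddle point has a synchronicity of 0.98 at the transition state. Along the path C9-C8 and C9-C2 change together, and the path runs in one stage.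

I move on to the ring and read each bond in turn. Here I find a bond order of 1.29 for C2-C3 at the transition state and a bond order of 1.39 for C6-C5. The other pair comes with a bond order of 1.31 for C8-C6 and a bond order of 1.47 for C5-C3.

What about the charge on the ester carbon? The calculation has a charge of 0.51 e on C9 at the reactant end of the path and a charge of 0.51 e on C9 at the transition state. On the carbon it leaves, I read a charge of -0.01 e on C2 at the reactant end of the path and a charge of 0.01 e on C2 at the transition state.

Then the motion across the saddle point. The structure has a single imaginary frequency of 622i cm-1. C9-C8 makes up 52% of the stretching of the two forming and breaking bonds in the imaginary mode, and C9-C2 makes up 48% of the stretching of the two forming and breaking bonds in the imaginary mode.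

That leaves the distances, and I take the breaking bond now. The path opens with C9-C2 measuring 1.54 Å at the reactant end of the path. The saddle point has C9-C2 measuring 1.83 Å at the transition state. The forecast of 2.12 Å for C9-C2 came out 0.29 Å too long. The forming bond is the remaining item. The path closes with C9-C8 measuring 1.52 Å at the product end of the path. The saddle point has C9-C8 measuring 1.82 Å at the transition state. The forecast of 2.18 Å for C9-C8 came out 0.36 Å too long.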